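`[CH:8]#[N+:4][O-:3].CCN(C)[C:2]#[N:7]>>CCN(C)[c:2]1[o:3][n:4][cH:8][n:7]1`

`Cl[C:8]#[N+:4][O-:3].CCN(C)[C:2]#[N:7]>>CCN(C)[c:2]1[o:3][n:4][c:8](Cl)[n:7]1`

The two reactions drawn here belong to one class: read from left to right, each is a 1,3-dipolar cycloaddition of a nitrile oxide to a cyano group.

The single change between the two structures is the group on C8 of the nitrile oxide: a hydrogen atom in the hydrogen member, a chlorine atom in the chloro member. C8 is the carbon end of the dipole. It is joined by a triple bond to N4, which bears a formal positive charge and is singly bonded to O3, the oxygen end, with its formal negative charge. The partner is identical in both members: a cyano group, C2 triple-bonded to N7, with C2 attached to an amine nitrogen that carries one ethyl and one methyl group. In both members two bonds form, C8-N7 and O3-C2, and no bond breaks. The three atoms of the dipole and the two atoms of the cyano group thereby close a five-membered ring. The changed group sits directly on C8, an atom that gains a bond, and it stays there. Each product is an oxadiazole whose ring runs O3, N4, C8, N7, C2 and back to O3, with the amine nitrogen on C2. In the product of the hydrogen member C8 bears hydrogen; in that of the chloro member it bears chlorine.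

No structure is optimised anew for either level: the geometries are those of B3LYP-D3(BJ)/def2-SVP; either member's barrier starts from the separated molecules; electronic energy and the gas phase apply to every barrier here; two barriers that lie 1.0 kcal/mol or less apart count as too close to call. The hydrogen member comes to a barrier of 15.7 kcal/mol at M06-2X/def2-TZVP, the chloro member to one of 11.6 kcal/mol, a gap of 4.1 kcal/mol with the chloro member as the lower. The barriers at ωB97M-V/def2-TZVP are 13.9 kcal/mol for the hydrogen member and 8.8 kcal/mol for the chloro member; the chloro member's is the lower by 5.1 kcal/mol. With the change of level the hydrogen member's barrier moves by -1.8 kcal/mol and the chloro member's by -2.8 kcal/mol; the chloro member's barrier less the hydrogen member's makes a gap of -4.1 kcal/mol before the change and of -5.1 kcal/mol after, a move of 1.0 kcal/mol. Across 60 counted pairs of 45 reactions in this class, 2.9 kcal/mol is the median size of a barrier's move and 0.3 kcal/mol that of a gap's; eight of ten gaps move by 0.8 kcal/mol or less; among the 42 pairs with a called gap at M06-2X/def2-TZVP the order is the same at ωB97M-V/def2-TZVP for 39, the other way round for none and too close to call for 3; the count takes in this pair too. As for a further pair of this class, what the gap is at M06-2X/def2-TZVP serves as the estimate at ωB97M-V/def2-TZVP, and eight of ten stay within 0.8 kcal/mol of that; against a gap's 0.3 kcal/mol, a barrier's own median move is 2.9 kcal/mol: twice as much or more; these numbers leave aside how near either level comes to the truth. The gap of this pair moves by 1.0 kcal/mol, which lies beyond the 0.8 kcal/mol that covers eight cases of ten; and the order stands: the lower barrier is the chloro member's at M06-2X/def2-TZVP and at ωB97M-V/def2-TZVP.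

How often such an estimate holds was counted on some computed cases of the class; for further cases it may hold less often.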